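`c1ccc([S@:2]([CH2:9][CH:4]=[CH2:5])=[O:3])nc1`

Take the ring of five reacting atoms at the saddle point, S2, O3, C5, C4 and C9, and find those atoms in the reaction as drawn: `c1ccc([S@:2]([CH2:9][CH:4]=[CH2:5])=[O:3])nc1>>c1ccc([S:2][O:3][CH2:5][CH:4]=[CH2:9])nc1`. As drawn, from left to right, this step is a [2,3]-sigmatropic rearrangement of an allylic sulfoxide or selenoxide (the Mislow-Evans type).

Count the five atoms by element, and you have one sulfur, one oxygen and three carbons. How are they joined in the reactant? As an open chain: O3, S2, C9, C4, C5.

What does S2 bear? Three groups: O3 through a double bond as drawn, the methylene carbon C9, and a pyridine ring, attached at the ring carbon next to the ring nitrogen. S2 is drawn as a stereocentre. Now read along the allyl chain. C9 carries two hydrogens, C4 carries one, and C5 is a terminal methylene carbon, doubly bonded to C4. You will find no further substituent on these three carbons. O3 is bonded to S2 and to nothing else.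

Which bonds change? Read them round the five atoms, and you will see that every link between them takes part. C5-O3 forms, joining the terminal carbon to the oxygen. C9-S2 breaks, parting the chain from sulfur at its other end. C4-C9 rises to a double bond. C5-C4 drops to a single bond. S2-O3 drops to a single bond as well. The pyridine ring is drawn alike on both sides, and it is bonded to S2 on both sides.

What is new in the product? O3 now bridges S2 and C5, S2 bears two groups and is no stereocentre as drawn, and C9 is the terminal methylene carbon of the new double bond.

Counted from the reactant at its lowest located minimum; in this class one molecule passes through the saddle point; all at B3LYP-D3(BJ)/def2-SVP in the gas phase, the geometries and harmonic frequencies too. The energy that vibrations keep at absolute zero, the zero-point energy, differs between starting point and saddle point: that difference is added. This reaction's barrier: 12.1 kcal/mol in electronic energy, 11.5 kcal/mol with zero-point energy; the correction is -0.6 kcal/mol. Over 114 counted reactions of the class: a median of -0.7 kcal/mol, -1.0 kcal/mol to -0.5 kcal/mol for four in five. Taking 0.7 kcal/mol off the electronic barrier of each of these reactions gave the one with zero-point energy to within 0.3 kcal/mol in at least four cases in five: the margin to keep. What the median correction gives here, 11.4 kcal/mol, misses the computed 11.5 kcal/mol by 0.1 kcal/mol: inside the margin. With the geometries unchanged, a better level, ωB97M-V/def2-TZVP, gives this step an electronic barrier of 24.8 kcal/mol.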